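`CO[CH:2]=[C:3]=O.CC[C:1](C)=[C:9]=O>>CC[C@:1]1(C)[C:3](=O)[C@H:2](OC)[C:9]1=O`

`CO[CH:2]=[C:3]=O.CC(C)[C:1](C)=[C:9]=O>>CO[C@H:2]1[C:3](=O)[C@@:1](C)(C(C)C)[C:9]1=O`

The pair shown is made of two reactions of a single class: each time, from left to right as drawn, a [2+2] cycloaddition of two ketenes to a cyclobutane-1,3-dione.

One change between the two structures: C1 carries an ethyl group in the ethyl member and an isopropyl group in the isopropyl member. Left-hand side of each: two separate ketenes. In the first, C2 holds a methoxy group and a hydrogen and is doubly bonded to C3, and C3 is doubly bonded to its oxygen. In the second, C1 holds a methyl group plus the group that changes, and is doubly bonded to C9, the carbon that bears the oxygen of that ketene. Right-hand side of each: one molecule, with a four-membered ring running C1, C3, C2, C9 and a ketone oxygen on each of C3 and C9. Two bonds are new on the right: C2-C9 forms and C3-C1 forms. C2-C3 and C1-C9 each drop to a single bond. Where the changed group sits: directly on C1, one of the atoms whose bonds change, on both sides. On the left that atom is the terminal ketene carbon; on the right it is the ring carbon between C3 and C9.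

Only the kind of energy changes; level and medium stay B3LYP-D3(BJ)/def2-SVP and the gas phase; one definition serves both members: right-hand side less left-hand side, taken between the separate, relaxed molecules of the two sides; two reaction energies within 1.0 kcal/mol of each other are too close to call; otherwise the more negative one is named as the lower; the four numbers rest on the structures optimised at B3LYP-D3(BJ)/def2-SVP, on which the harmonic frequencies are computed at the same level; each free energy is that of ideal gases at 1 atm and 298.15 K; a product that is one molecule has less free motion than the two reactants had, and only the free energy counts that loss of entropy.

In electronic energy the reaction energy of the ethyl member is -36.4 kcal/mol and that of the isopropyl member -37.0 kcal/mol; the two differ by 0.6 kcal/mol: too close to call.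

The ethyl member has a reaction energy of -20.3 kcal/mol in free energy, the isopropyl member one of -19.0 kcal/mol: a difference of 1.3 kcal/mol, and the ethyl member lies lower.

The isopropyl member's reaction energy less the ethyl member's equals the energy of an exchange on paper, in which the isopropyl member's reaction runs forwards and the ethyl member's backwards.

From electronic energy to free energy, +16.1 kcal/mol is the shift of the ethyl member's reaction energy and +18.0 kcal/mol that of the isopropyl member's; the difference was -0.6 kcal/mol and becomes +1.3 kcal/mol: a change of 1.9 kcal/mol.

Within the class (31 counted pairs from 32 reactions), a reaction energy shifts by 16.9 kcal/mol in the median, a difference by 0.5 kcal/mol (sizes only); eight in ten differences change by 0.8 kcal/mol at most; for the 25 pairs that can be ranked in electronic energy, the ranking in free energy is the same in 24, reversed in none and too close to call in 1; the pairs counted for the class include this pair.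

In the case of one more pair from this class, no correction is applied: the difference in electronic energy is taken over in free energy, and eight times out of ten that misses by 0.8 kcal/mol or less; the ranking is kept in 24 of 25 ranked pairs; one reaction energy alone shifts by 16.9 kcal/mol in the median, at least double the 0.5 kcal/mol of a difference; agreement between the two settings is counted; the accuracy of the harmonic treatment is a separate matter.

This pair: a change of 1.9 kcal/mol in the difference, outside the 0.8 kcal/mol that covers eight pairs in ten; no ranking can be given in electronic energy; in free energy the ethyl member is the lower.

How often such an estimate holds was counted on some computed cases of the class; for further cases it may hold less often.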